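`FC(F)(F)S[B:4](SC(F)(F)F)[C@H:6]1[CH:1]=[CH:9][CH:2]=[CH:8]1`

B4 sits on C6, a ring carbon that carries one hydrogen. B4 also bears two trifluoromethylthio groups, each bound through sulfur. C6 has two ring neighbours, C1 and C8, and both are double-bonded carbons. The ring has five atoms. Here is the step: `FC(F)(F)S[B:4](SC(F)(F)F)[C@H:6]1[CH:1]=[CH:9][CH:2]=[CH:8]1>>FC(F)(F)S[B:4](SC(F)(F)F)[C@@H:1]1[CH:6]=[CH:8][CH:2]=[CH:9]1`.

As drawn, from left to right, this step is a [1,5]-sigmatropic shift of a boryl group around a cyclopentadiene ring. The molecules on the two sides of this step are the same, though atoms have changed places: the step is degenerate.

I read the bonds now. B4-C1 forms and B4-C6 breaks. C6-C8 rises to a double bond and C9-C2 rises to a double bond. C1-C9 drops to a single bond and C2-C8 drops to a single bond.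

What would one expect for the height? The forecaster pictured a bridged saddle point with boron between C6 and C1. It reasoned that the empty boron orbital would take up density from the ring as the old bond weakened. The two trifluoromethylthio groups should pull density off boron and strengthen that bridging. The sulfur lone pairs should give density back and weaken it. The forecaster concluded that the barrier would come from the balance of these two effects. The forecaster reasoned that both sides were one compound under new labels. It concluded that neither end should lie above the other.

Time for a number. Barriers are counted from the reactant at its lowest located minimum; unless something else is named they are given in electronic energy, in the gas phase, at ωB97M-V/def2-TZVP//B3LYP-D3(BJ)/def2-SVP. The calculation gives a 9.0 kcal/mol barrier in electronic energy above the reactant at its lowest located minimum at ωB97M-V/def2-TZVP//B3LYP-D3(BJ)/def2-SVP in the gas phase. The blind forecast of 12.0 kcal/mol for the barrier in electronic energy above the reactant at its lowest located minimum at ωB97M-V/def2-TZVP//B3LYP-D3(BJ)/def2-SVP in the gas phase came out 3.0 kcal/mol too high.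

I walk through the kinds of energy now. With zero-point energy I have an 8.4 kcal/mol barrier in electronic energy with zero-point energy above the reactant at its lowest located minimum at ωB97M-V/def2-TZVP//B3LYP-D3(BJ)/def2-SVP in the gas phase. Enthalpy gives me an 8.0 kcal/mol barrier in enthalpy above the reactant at its lowest located minimum at ωB97M-V/def2-TZVP//B3LYP-D3(BJ)/def2-SVP in the gas phase. Free energy comes next, with a 9.0 kcal/mol barrier in free energy (harmonic, 1 atm) above the reactant at its lowest located minimum at ωB97M-V/def2-TZVP//B3LYP-D3(BJ)/def2-SVP in the gas phase.

Now the soft vibrations. The treatment of low modes after Grimme places each vibration's entropy between that of a harmonic oscillator and that of a free rotor, the softer the vibration the closer to the rotor, while zero-point energy and enthalpy stay harmonic. That treatment gives an 8.8 kcal/mol barrier in free energy (low modes after Grimme, 1 atm) above the reactant at its lowest located minimum at ωB97M-V/def2-TZVP//B3LYP-D3(BJ)/def2-SVP in the gas phase.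

I switch the standard state. The harmonic count then gives a 9.0 kcal/mol barrier in free energy (harmonic, 1 M) above the reactant at its lowest located minimum at ωB97M-V/def2-TZVP//B3LYP-D3(BJ)/def2-SVP in the gas phase. The count with low modes after Grimme gives an 8.8 kcal/mol barrier in free energy (low modes after Grimme, 1 M) above the reactant at its lowest located minimum at ωB97M-V/def2-TZVP//B3LYP-D3(BJ)/def2-SVP in the gas phase.

Where does the count start? So far every barrier stands on the reactant at its lowest located minimum. The minimum at the reactant end of the path is a starting point of its own. From there I get a 9.0 kcal/mol barrier in electronic energy above the minimum at the reactant end of the path at ωB97M-V/def2-TZVP//B3LYP-D3(BJ)/def2-SVP in the gas phase.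

Where does the step lead? I find a reaction energy in electronic energy between the minima at the two ends of the path at ωB97M-V/def2-TZVP//B3LYP-D3(BJ)/def2-SVP in the gas phase that comes to 0.0 kcal/mol. I also find a reaction energy in electronic energy between the minima at the two ends of the path at B3LYP-D3(BJ)/def2-SVP in the gas phase that comes to 0.0 kcal/mol. I note a reaction energy in electronic energy between the separate, relaxed molecules of the two sides at ωB97M-V/def2-TZVP//B3LYP-D3(BJ)/def2-SVP in the gas phase that comes to 0.0 kcal/mol. The blind forecast of 0.0 kcal/mol for the reaction energy in electronic energy between the separate, relaxed molecules of the two sides at ωB97M-V/def2-TZVP//B3LYP-D3(BJ)/def2-SVP in the gas phase came out exactly right, which counts as a hit.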